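Start with the drawing of the open chain, `c1ccc(C[C:8](/[CH:6]=[CH:2]\[CH:4]=[CH2:9])=[CH2:7])cc1`. It is a run of six carbons, C7, C8, C6, C2, C4 and C9, with three double bonds in alternation. Both ends, C7 and C9, are plain methylene carbons. The only substituent on the chain is the benzyl group, and it hangs on C8, next door to the reacting end C7. The middle double bond, C2-C6, is drawn cis, and C6, C2 and C4 each carry one hydrogen. The phenyl ring is separated from the chain by its own methylene group and takes no part in the bond changes as drawn.

The product is `c1ccc(C[C:8]2=[CH:6][CH:2]=[CH:4][CH2:9][CH2:7]2)cc1`, a six-membered carbocycle with two double bonds and the benzyl group still on C8. Comparing the two drawings gives the bookkeeping. C9-C7 forms, and it is the one new bond. C9-C4 drops to a single bond, C2-C6 drops to a single bond, and C8-C7 drops to a single bond. C4-C2 rises to a double bond, and C6-C8 rises to a double bond. Nothing breaks outright.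

That leaves the questions a drawing cannot settle. How far apart are C9 and C7 at the start of the stretch where the bonds change? Where on that stretch does the top of the hill lie? Do the six changes run as one event or in separate phases? And how high is the hill?

Two conventions are needed to read what comes next. On the bonding side, by bond order is meant the Wiberg bond order in the IAO basis. On the energy side, barriers are counted from the minimum at the reactant end of the path; unless something else is named they are given in electronic energy, in the gas phase, at B3LYP-D3(BJ)/def2-SVP.

The thing to watch all the way is the gap between the two methylene ends. According to the computed path, at 1% of the stretch of the path in which the bonds change the electronic energy at B3LYP-D3(BJ)/def2-SVP in the gas phase is 7.3 kcal/mol above the minimum at the reactant end of the path, with C9-C7 at 2.85 Å (bond order 0.06).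

Next comes the location of the saddle point on the stretch. In the calculation the transition state comes at 49% of the stretch of the path in which the bonds change, and judged by how far the bond changes have come, the transition state is central. As for the new bond itself, C9-C7 is half changed at 54% of the stretch of the path in which the bonds change. On the question of phases, along the path the bonds change in one stage.

Now look at the same pair of carbons on the product side of the saddle point, where the ring is taking its final connectivity. There, at 76% of the stretch of the path in which the bonds change the electronic energy at B3LYP-D3(BJ)/def2-SVP in the gas phase is 8.5 kcal/mol above the minimum at the reactant end of the path, with C9-C7 at 1.94 Å (bond order 0.82).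

What remains is the height of the hill. The path's own level yields a barrier in electronic energy above the minimum at the reactant end of the path at B3LYP-D3(BJ)/def2-SVP in the gas phase that comes to 20.1 kcal/mol. A single-point energy on the same geometries returns a barrier in electronic energy above the minimum at the reactant end of the path at ωB97M-V/def2-TZVP//B3LYP-D3(BJ)/def2-SVP in the gas phase that comes to 24.3 kcal/mol.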